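`CCOc1ccccc1-[c:4]1[n:6][n:7][n:5](C)[n:9]1`

What sits on the reacting atoms: C4 carries a benzene ring whose ring carbon next to the point of attachment bears an ethoxy group, and N5 carries a methyl group. The labelled reaction: `CCOc1ccccc1-[c:4]1[n:6][n:7][n:5](C)[n:9]1>>CCOc1ccccc1[C:4]#[N+:9][N-:5]C.[N:6]#[N:7]`. The step drawn here, read from left to right, is a loss of dinitrogen from a 2-substituted tetrazole to a nitrile imine. On the left stands one molecule, `CCOc1ccccc1-[c:4]1[n:6][n:7][n:5](C)[n:9]1`, with a five-membered ring of one carbon and four nitrogens. N6 and N7 are neighbours in that ring; N6 is bonded to C4 and N7 is bonded to N5. The reactant carries no formal charges. Two ring bonds break: C4-N6 is lost, and N5-N7 is lost as well. The ring is open at both places, and the N6-N7 pair ends up as dinitrogen, `[N:6]#[N:7]`, drawn with a triple bond between N6 and N7. The second product is the nitrile imine `CCOc1ccccc1[C:4]#[N+:9][N-:5]C`, an open chain of C4, N9 and N5. With N6 gone, N9 is the one nitrogen left on C4, and with N7 gone, N9 is the one ring nitrogen left on N5. No bond forms here between atoms that stood apart in the reactant. What is new on the product side is the multiplicity as drawn: C4-N9 is a triple bond in the nitrile imine. The drawing puts a formal positive charge on N9 and a formal negative charge on N5. A reaction energy here is the product side's energy less the reactant side's, taken between the separate, relaxed molecules of the two sides; energies, geometries and harmonic frequencies alike come from B3LYP-D3(BJ)/def2-SVP, gas phase; in this class one molecule becomes two. This step's reaction energy is 24.6 kcal/mol in electronic energy and 19.6 kcal/mol with zero-point energy: a correction of -5.0 kcal/mol. Every vibration keeps some energy even at absolute zero, its zero-point energy; one molecule ends as two, so some vibrations have turned into free motion, and the product side holds less zero-point energy. Taking every class together, over 8,144 computed steps in which one molecule becomes two, none larger than 24 non-hydrogen atoms, the median of the corrections is -3.8 kcal/mol and four in five fall between -5.0 kcal/mol and -2.4 kcal/mol; without a class to go by, the estimate is the electronic reaction energy less 3.8 kcal/mol, give or take 1.4 kcal/mol. In this one class 274 steps are counted: median correction -5.2 kcal/mol, four fifths of them between -5.4 kcal/mol and -4.8 kcal/mol; the step told here stands inside that range. The reaction energy with zero-point energy of a further step of this class is estimated by its electronic reaction energy less 5.2 kcal/mol, the margin being 0.4 kcal/mol, as far as that range reaches from the median; what the margin covers is the correction's spread, not the error of a reaction energy. This step by the coarser rule: 20.8 kcal/mol, against 19.6 kcal/mol from the calculation, a gap of 1.2 kcal/mol, inside that rule's margin of 1.4 kcal/mol. By the class's median, 24.6 kcal/mol less 5.2 kcal/mol, the estimate for this step is 19.4 kcal/mol: a gap of 0.2 kcal/mol to the computed 19.6 kcal/mol, inside the class's margin of 0.4 kcal/mol; the nearer estimate is the class's.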